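`O=S(=O)(c1ccccc1)[CH:9]=[N+:7]=[N-:6].FC(F)[C:1]#[CH:4]`

Start with what sits on the reacting atoms. On one side you have a diazo unit, N6, N7 and C9, and C9 carries a hydrogen and the phenylsulfonyl group. On the other side you have a triple bond between C1 and C4: C4 is the terminal carbon with its hydrogen, and C1 bears the difluoromethyl group. Here is the step as drawn: `O=S(=O)(c1ccccc1)[CH:9]=[N+:7]=[N-:6].FC(F)[C:1]#[CH:4]>>O=S(=O)(c1ccccc1)[C@H:9]1[N:7]=[N:6][C:1](C(F)F)=[CH:4]1`. As drawn, from left to right, this step is a 1,3-dipolar cycloaddition of a diazo compound to an alkyne. Two bonds form, C9-C4 and N6-C1, and a ring of five atoms closes. C9-N7 drops to a single bond, and the triple bond C4-C1 ends as a double bond.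

What might you predict from these structures alone? The forecaster reasoned that the phenylsulfonyl group would make C9 less nucleophilic. It reasoned that the difluoromethyl group would also pull density from the triple bond. The forecaster concluded that both partners would be electron-poor, so that the main orbital interaction would be weakened and the barrier somewhat raised. The forecaster judged that attack of C9 on the unsubstituted C4 would add no extra penalty. For the energy of the whole step, the forecaster reasoned that two pi bonds would be traded for two new sigma bonds. It expected the weakly bound diazo fragment to gain stability as N6 entered an azo unit in the ring.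

So how high is the barrier? One convention comes in here: barriers are counted from the separated molecules; unless something else is named they are given in electronic energy, in the gas phase, at ωB97M-V/def2-TZVP//B3LYP-D3(BJ)/def2-SVP. The calculation gives a barrier in electronic energy above the separated molecules at ωB97M-V/def2-TZVP//B3LYP-D3(BJ)/def2-SVP in the gas phase that comes to 14.3 kcal/mol. Concerning the height of the climb, the blind forecast of 16.0 kcal/mol for the barrier in electronic energy above the separated molecules at ωB97M-V/def2-TZVP//B3LYP-D3(BJ)/def2-SVP in the gas phase was 1.7 kcal/mol too high, which counts as a hit.

Is that the only number for this saddle point? Add zero-point energy and you reach a barrier in electronic energy with zero-point energy above the separated molecules at ωB97M-V/def2-TZVP//B3LYP-D3(BJ)/def2-SVP in the gas phase that comes to 15.1 kcal/mol. Enthalpy brings a barrier in enthalpy above the separated molecules at ωB97M-V/def2-TZVP//B3LYP-D3(BJ)/def2-SVP in the gas phase that comes to 14.7 kcal/mol. Harmonic free energy then yields a barrier in free energy (harmonic, 1 atm) above the separated molecules at ωB97M-V/def2-TZVP//B3LYP-D3(BJ)/def2-SVP in the gas phase that comes to 28.0 kcal/mol.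

Treating low modes after Grimme places each vibration's entropy between that of a harmonic oscillator and that of a free rotor, the softer the vibration the closer to the rotor, while zero-point energy and enthalpy stay harmonic. With that treatment you arrive at a barrier in free energy (low modes after Grimme, 1 atm) above the separated molecules at ωB97M-V/def2-TZVP//B3LYP-D3(BJ)/def2-SVP in the gas phase that comes to 29.0 kcal/mol. Change the standard state as well and the result is a barrier in free energy (low modes after Grimme, 1 M) above the separated molecules at ωB97M-V/def2-TZVP//B3LYP-D3(BJ)/def2-SVP in the gas phase that comes to 27.1 kcal/mol.

From where do you count? Every barrier so far starts at the separated molecules. The two partners also form a complex at the reactant end of the path, and from there you read a barrier in electronic energy above the complex of the two partners at ωB97M-V/def2-TZVP//B3LYP-D3(BJ)/def2-SVP in the gas phase that comes to 19.6 kcal/mol. That complex also serves as the zero for a barrier in free energy (low modes after Grimme, 1 M) above the complex of the two partners at ωB97M-V/def2-TZVP//B3LYP-D3(BJ)/def2-SVP in the gas phase that comes to 21.4 kcal/mol.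

Where does the step lead? You find a reaction energy in electronic energy between the separate, relaxed molecules of the two sides at ωB97M-V/def2-TZVP//B3LYP-D3(BJ)/def2-SVP in the gas phase that comes to -58.6 kcal/mol. You also find a reaction energy in electronic energy between the minima at the two ends of the path at ωB97M-V/def2-TZVP//B3LYP-D3(BJ)/def2-SVP in the gas phase that comes to -53.3 kcal/mol. The smaller basis gives a reaction energy in electronic energy between the minima at the two ends of the path at B3LYP-D3(BJ)/def2-SVP in the gas phase that comes to -52.1 kcal/mol. The blind forecast of -44.0 kcal/mol for the reaction energy in electronic energy between the separate, relaxed molecules of the two sides at ωB97M-V/def2-TZVP//B3LYP-D3(BJ)/def2-SVP in the gas phase was 14.6 kcal/mol too high.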